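What happens in this step, and how high is its barrier: `c1ccc(Cn2nc(-c3oc(CO)cc3)c3c2[n:5]cnc3)c(F)c1.[CH3:6][Cl:7]>>C(n1nc(-c2ccc(CO)o2)c2cnc[n+:5]([CH3:6])c21)c1c(F)cccc1.[Cl-:7]`?

The forecaster thought of charge right away: two neutral partners would become a cation and a chloride anion. It reasoned that only electrostatic attraction would hold those ions together. The forecaster concluded that this separation of charge should make the step costly.

The change drawn is a displacement of halide from an alkyl halide by a pyridine-type nitrogen.

Let us read the structures slowly. In the substrate, a five-membered pyrazole ring is fused to a six-membered ring that holds two nitrogens, and N5 is one of them. One pyrazole nitrogen carries a fluorobenzyl group, and a pyrazole carbon carries a furan ring with a hydroxymethyl arm. N5 bears no group in the reactant. The chloromethane brings C6, bonded to Cl7. N5-C6 forms and C6-Cl7 breaks. In the product, N5 bears the formal positive charge and Cl7 stands alone as chloride.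

Now back to the forecaster's thinking. The forecaster judged N5 to be a weak nucleophile. It reasoned that the second ring nitrogen and the fused pyrazole would draw electron density away. The large ring framework with its furan arm should spread the positive charge better than a small amine could. The departing chloride might gain some stabilisation from nearby polarised carbon-hydrogen bonds. The forecaster concluded that these effects would roughly offset the poor basicity. The forecaster pictured a nearly planar methyl group between N5 and Cl7 at the saddle. The carbon-chlorine bond should be clearly stretched there. The forming N5-C6 bond should be clearly bonding there. It should also stay longer than in the product.

Now we can turn to the calculation, one question at a time.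

The neural network potential OrbMol v2 provided both geometries and energies. Gas-phase electronic energy is meant, measured from the complex of both partners, unless said otherwise.

How high is the step? For this reaction the computation shows a barrier that comes to 41.5 kcal/mol. The blind guess of 30.0 kcal/mol for the barrier lay 11.5 kcal/mol too low. One initial conformer stands behind the barrier.

Next, the saddle point itself. Charges and Wiberg bond orders come from GFN2-xTB. The substrate has given up charge at the transition state, and the chloromethane has taken up charge at the transition state. The two changing bonds appear in the same picture, with an N5-C6 bond order of 0.47 at the saddle beside a C6-Cl7 bond order of 0.44.

What about the lengths? Take the bond that breaks. The computed structures give C6-Cl7 measuring 1.79 Å at the start of the path and C6-Cl7 measuring 2.38 Å in the transition structure. The guess of 2.40 Å for C6-Cl7 ended up 0.02 Å too long.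

Now take the bond that forms. The product shows N5-C6 at 1.47 Å at the product end of the path, and the saddle point has N5-C6 at 1.86 Å at the transition state. The guess of 1.95 Å for N5-C6 was 0.09 Å too long. The potential aims to copy ωB97M-V in def2-TZVPD.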